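The question is how the step `CC(C)[S@@:3]([S:2][CH2:6]C)=[O:8]>>C[CH:6]=[S:2].CC(C)[S:3][OH:8]` runs and how high its barrier stands. S3 carries the isopropyl group and the oxygen O8, and it is bonded to S2. S2 is bonded to C6, the methylene carbon of an ethyl group, which bears the methyl group and the hydrogen H6. The step drawn here, read from left to right, is a syn elimination of a thiosulfinate over five centres, giving a thiocarbonyl compound and a sulfenic acid. From the drawing, H6-O8 forms, H6-C6 breaks and S2-S3 breaks. C6-S2 rises to a double bond and S3-O8 drops to a single bond. The reacting atoms H6, C6, S2, S3 and O8 form a ring of five atoms at the transition state.

The forecaster reasoned that O8 would serve as an internal proton acceptor. The forecaster pictured H6 between C6 and O8, with the new bond stretched yet clearly engaged. The soft S2-S3 bond should need only a modest stretch to lose bonding. It should still keep a fair part of its bonding at the transition state, while the hydrogen transfer should stand closer to completion. The forecaster concluded that H6-O8 would be further along than S2-S3 there. On the energy side, the weak S2-S3 bond should make the step easier. The forecaster argued that the thiocarbonyl compound would be of limited stability and that this would work against an easy step.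

Now the geometry. The path opens with H6-C6 measuring 1.10 Å at the reactant end of the path and S2-S3 measuring 2.23 Å. The saddle point then shows lengths of 1.21 Å for H6-O8 and 1.39 Å for H6-C6 and 2.59 Å for S2-S3 at the transition state. The path ends with H6-O8 measuring 0.98 Å at the product end of the path. The blind forecast of 1.30 Å for H6-O8 at the transition state was 0.09 Å too long, which counts as a hit. On the sulfur-sulfur distance, the forecast of 2.55 Å for S2-S3 was 0.04 Å too short, which counts as a hit.

For the electronic structure of the saddle point, by bond order is meant the Wiberg bond order in the IAO basis, by charge the IAO charge, at B3LYP-D3(BJ)/def2-SVP. How far has each bond come? H6-C6 has covered 58% of the way to its product bond order at the transition state, and H6-O8 has covered 56% of the way to its product bond order. At the transition state, H6-C6 and H6-O8 are about equally far along, and along the path H6-C6 and H6-O8 change together. Turning to the sulfur-sulfur bond, S2-S3 has covered 52% of the way to its product bond order at the transition state. The blind forecast that H6-O8 would be further along than S2-S3 at the transition state stays open: the calculation does not settle it. The saddle point also carries a bond order of 1.37 for C6-S2 at the transition state and a bond order of 1.09 for S3-O8.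

Where between reactant and product does this saddle point lie? On average the three forming and breaking bonds stand at 56% of their change in bond order, and the saddle point is central. The path has a single stage.

What remains is the height of the climb and the end of the step. Unless the sentence names something else, read every energy as electronic energy at ωB97M-V/def2-TZVP on geometries from B3LYP-D3(BJ)/def2-SVP in the gas phase and every barrier as measured from the reactant at its lowest located minimum. The calculation gives a barrier of 27.3 kcal/mol at ωB97M-V/def2-TZVP//B3LYP-D3(BJ)/def2-SVP in the gas phase, in electronic energy, above the reactant at its lowest located minimum. The blind forecast of 29.0 kcal/mol for the barrier in electronic energy above the reactant at its lowest located minimum at ωB97M-V/def2-TZVP//B3LYP-D3(BJ)/def2-SVP in the gas phase was 1.7 kcal/mol too high, which counts as a hit. The step ends with a reaction energy of 20.1 kcal/mol at ωB97M-V/def2-TZVP//B3LYP-D3(BJ)/def2-SVP in the gas phase, in electronic energy, between the separate, relaxed molecules of the two sides.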